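`[c:1]1([NH:6][C:5](=[O:4])[CH3:3])[cH:2]c2c(o1)c(ccc2-c1ccccc1)OC`

Both sides of this step carry the same skeleton: a benzofuran with a methoxy group and a phenyl group on its benzene ring, and an acetyl-bearing nitrogen on C1, the furan carbon bonded to the ring oxygen. Here is the whole thing: `[c:1]1([NH:6][C:5](=[O:4])[CH3:3])[cH:2]c2c(o1)c(ccc2-c1ccccc1)OC`. The moving part is C5-N6, the bond from the acetyl carbon to the nitrogen, and N6 keeps both H6 and C1 throughout. No bond forms or breaks: this is a turn about the carbon-nitrogen bond of an N-aryl amide. The side of O4 is held by H6 at the start and by C1 at the end. Both energies and geometries were taken from a neural network potential named OrbMol v2.

The forecaster began with C5-N6 as an amide bond with partial double-bond character, from the nitrogen lone pair feeding the carbonyl, and placed the saddle near a perpendicular arrangement with a pyramidal nitrogen. Taking the labels literally, the forecaster put C1 beside the acetyl methyl group at the start, forcing the ring to twist away at a cost in strain and in conjugation with the nitrogen. At the end, the usual secondary amide form let the benzofuran lie flat, which made the step look downhill. The barrier from the strained start was judged smaller than the usual one from the stable form, and the ring's share of the lone pair was thought to weaken the amide resonance moderately, as in anilides. The distant methoxy and phenyl groups were expected to hardly matter. At the saddle, lost resonance was taken to stretch C5-N6 toward a single bond to a pyramidal nitrogen.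

Now the calculation. Gas-phase electronic energy is meant, counted from the starting form, except where stated. The path crosses a saddle point 14.2 kcal/mol above the start in electronic energy and comes to a barrier of 13.4 kcal/mol in free energy at 298 K, Grimme's treatment of low modes. The path was traced from a single initial conformer. The guess for the barrier in electronic energy, 13.5 kcal/mol, ended up 0.7 kcal/mol too low. Counted from the start, the final form is 1.9 kcal/mol lower in electronic energy. For the end minus the start in electronic energy the guess stood at -3.0 kcal/mol, 1.1 kcal/mol too low. In free energy at 298 K the end lies at -2.6 kcal/mol against the start. That leaves 16.1 kcal/mol in electronic energy for the reverse step.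

On to the geometry. C5-N6 goes from 1.38 Å at the start to 1.46 Å at the saddle point and to 1.38 Å at the end. For the axis at the transition state the forecast was 1.44 Å, 0.02 Å too short. The angle sum at N6 is 360° at the start, about 340° in the transition structure and 360° at the end. The torsion angle O4-C5-N6-H6 moves from about 5° at the start to 70° at the saddle point and to about 180° at the end. The dihedral angle O4-C5-N6-C1 runs from about 180° through -61° at the transition state to about 0°. At the transition state H6 and C1 straddle the carbonyl plane and lean toward O4. At the transition state C5-O4 reads 1.20 Å; it is 1.21 Å at the start and 1.21 Å at the end. At the transition state C5-C3 is 1.50 Å; it is 1.50 Å at the start and 1.51 Å at the end. The departure from flat about C1-N6 is about 20° at the start, about 20° at the saddle point and about 0° at the end. The potential approximates ωB97M-V/def2-TZVPD. Two last notes for the margin go with that caveat, and the ring stays in its place through all of this. Only one of the two ways over the top was calculated.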